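`O=c1o[cH:9][cH:2][cH:5][cH:1]1.Cc1ccc([CH:3]=[CH2:7])cc1>>Cc1ccc([C@H:3]2[C@@H:1]3C(=O)O[C@@H:9]([CH:2]=[CH:5]3)[CH2:7]2)cc1`

`O=c1o[cH:9][cH:2][cH:5][cH:1]1.c1ccc([CH:3]=[CH2:7])nc1>>O=C1O[C@H:9]2[CH:2]=[CH:5][C@@H:1]1[C@H:3](c1ccccn1)[CH2:7]2`

Read from left to right, both reactions drawn here are of one class: each is a Diels-Alder reaction of a 2-pyrone with an alkene.

The pyrone stays the same in both reactions: a six-membered ring of five carbons and one oxygen, with a carbonyl group on the ring carbon beside that oxygen. C9 lies on the other side of the ring oxygen, and the chain C9, C2, C5, C1 runs round the ring to C1, which is bonded to the carbonyl carbon. The alkene partner keeps the same reacting pair as well: a methylene end, C7, double-bonded to C3.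

In both the 4-methylphenyl member and the 2-pyridyl member, two new carbon-carbon single bonds form, C1-C3 and C9-C7, and no bond breaks. In the same step, C3-C7, C1-C5 and C2-C9 each drop to a single bond, and C5-C2 rises to a double bond.

The one change is the group on C3. In the 4-methylphenyl member it is a benzene ring with a methyl group opposite its point of attachment. In the 2-pyridyl member it is a pyridine ring joined through the carbon beside its nitrogen. Either way, the group sits directly on an atom that gains a bond, while C7 carries hydrogens alone.

Each product is a bridged bicyclic lactone. C1 and C9 are the bridgeheads, linked by three two-atom bridges: the ester link, the C5-C2 alkene, and C3-C7, which carries the group.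

The energies in both media rest on the geometries optimised in the gas phase; the kind of energy and the level stay the same throughout: electronic energy, at B3LYP-D3(BJ)/def2-SVP; which barrier is the lower is said only for gaps over 1.0 kcal/mol; both members' barriers are counted from the separated molecules.

For the 4-methylphenyl member the barrier in the gas phase is 13.3 kcal/mol, for the 2-pyridyl member it is 12.1 kcal/mol, a gap of 1.2 kcal/mol with the 2-pyridyl member as the lower.

The 4-methylphenyl member comes to a barrier of 13.3 kcal/mol in a conductor-like polarizable continuum model of acetonitrile, the 2-pyridyl member to one of 13.1 kcal/mol: the two lie 0.2 kcal/mol apart, too close to call.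

The barriers move by 0.0 kcal/mol for the 4-methylphenyl member and by +1.0 kcal/mol for the 2-pyridyl member between the gas phase and the conductor-like model of acetonitrile; the gap between the two, counted as the 2-pyridyl member's barrier less the 4-methylphenyl member's, changes from -1.2 kcal/mol to -0.2 kcal/mol, by 1.0 kcal/mol.

For the 178 pairs counted in this class, which 125 reactions make up, the median size of a barrier's move is 0.6 kcal/mol, that of a gap's move 0.7 kcal/mol; 1.2 kcal/mol or less is the move of eight gaps in ten; of the 128 pairs whose gap is called in the gas phase, the order in the conductor-like model of acetonitrile is the same in 111, the reverse in none and too close to call in 17; this pair is among those counted.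

If a further pair of this class is in question, take the gap in the gas phase as the estimate of the gap in the conductor-like model of acetonitrile, usually to within 1.2 kcal/mol; a barrier's own median move, 0.6 kcal/mol, does not exceed a gap's 0.7 kcal/mol; the 1.2 kcal/mol comes from the spread of the gaps' moves and says nothing of the error of the continuum model.

This pair's own move of the gap, 1.0 kcal/mol, lies within the 1.2 kcal/mol that covers eight cases of ten; the order of the two is called in the gas phase and too close to call in the conductor-like model of acetonitrile.

How often such an estimate holds was counted on some computed cases of the class; for further cases it may hold less often.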